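`N#Cc1ccc([N:9]=[N+:2]=[N-:4])cc1.CO[CH:8]=[CH2:6]`

Two bonds have to be made here, N9-C8 and N4-C6, and no bond is drawn as breaking outright. Two drawn bonds have to give way in part: N9-N2 drops to a single bond, and C8-C6 drops to a single bond. The reaction as drawn is `N#Cc1ccc([N:9]=[N+:2]=[N-:4])cc1.CO[CH:8]=[CH2:6]>>CO[C@H:8]1[N:9](c2ccc(C#N)cc2)[N:2]=[N:4][CH2:6]1`. As drawn, from left to right, this step is a 1,3-dipolar cycloaddition of an azide to an alkene.

The azide chain on the left runs N9, N2, N4, and N9 carries a benzene ring with a cyano group opposite the azide. In the other partner, C8 carries the methoxy group and a hydrogen, and C6 is the bare methylene end. So N9 has to reach the carbon with the oxygen on it, and N4 has to reach the methylene end. On the right of the arrow, C8, N9, N2, N4 and C6 make up a ring of five atoms, with the methoxy group still on C8 and the benzene ring still on N9. N2-N4 is drawn double on both sides of the arrow. C8 ends up with four different neighbours: the methoxy oxygen, N9, C6 and a hydrogen. What is open gets asked along the way, going from the left of the arrow to the right.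

For the numbers that come, here the level is B3LYP-D3(BJ)/def2-SVP in the gas phase, energies are told in electronic energy and a barrier is measured from the complex of the two partners, save where something else is named. As for the bonds, by bond order is meant the Wiberg bond order in the IAO basis, by charge the IAO charge.

The pairs to watch are N9 with C8 and N4 with C6. 26% into the stretch of the path in which the bonds change, the electronic energy at B3LYP-D3(BJ)/def2-SVP in the gas phase stands at 15.2 kcal/mol above the complex of the two partners; N9-C8 is 2.40 Å long (bond order 0.14), N4-C6 is 2.24 Å long (0.25).

Where does the transition state lie? The transition state is reached at 39% of the stretch of the path in which the bonds change. How high is the hill there? The climb comes out as a barrier of 16.6 kcal/mol in electronic energy above the complex of the two partners at B3LYP-D3(BJ)/def2-SVP in the gas phase. Beside it stands a barrier of 21.7 kcal/mol in electronic energy above the complex of the two partners at ωB97M-V/def2-TZVP//B3LYP-D3(BJ)/def2-SVP in the gas phase.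

N4 is the azide end with no group on it, and C6 is the alkene end with only hydrogens on it. Which of the two new bonds has come further at the transition state? At the transition state, N9-C8 is less advanced than N4-C6. And do the two bonds change together or one after the other? Along the path N4-C6 changes before N9-C8.

Now look again at N9-C8 and N4-C6 on the way down. 99% into the stretch of the path in which the bonds change, the electronic energy at B3LYP-D3(BJ)/def2-SVP in the gas phase stands at 12.3 kcal/mol below the complex of the two partners; N9-C8 is 1.60 Å long (bond order 0.85), N4-C6 is 1.47 Å long (1.00).

The point at 99% of that stretch is not the path's end: its energy stands 11.6 kcal/mol above the minimum at the product end of the path. The step as a whole comes out with a reaction energy of -23.9 kcal/mol in electronic energy between the minima at the two ends of the path at B3LYP-D3(BJ)/def2-SVP in the gas phase.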